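Let us start with what the drawing shows. In `CN(C)[C:6](=[CH2:9])[O:5][CH2:4]/[CH:2]=[CH:8]/C=O` the carbon C6 bears a dimethylamino group, the terminal methylene C9 and the oxygen O5. O5 is tied to the methylene C4, C4 to C2, and C2 to C8, which carries the formyl group. Going round, C9, C6, O5, C4, C2 and C8 make a chain of six atoms whose two ends are not yet joined. To reach `CN(C)[C:6]([CH2:9][C@H:8](C=O)[CH:2]=[CH2:4])=[O:5]`, C9-C8 forms and O5-C4 breaks. In the same step C6-O5 rises to a double bond and C9-C6 drops to a single bond. On the allyl side, C4-C2 rises to a double bond and C2-C8 drops to a single bond. At the saddle point the reacting atoms form a ring of six atoms, a chair, with the formyl group s-trans to the reacting C2-C8 double bond.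

How high is the climb? The forecaster reasoned that the lone pair of the dimethylamino group would push electron density onto C9. It reasoned that the same group would steady positive character developing at C6. The formyl group on C8 was expected to polarise the attacked carbon (mistakenly, since it makes C2, not C8, the electrophilic end of the alkene), and on the forecaster's reasoning that should bring the barrier under that of a plain allyl vinyl ether. For the energy of the step, the forecaster argued that gaining a full amide carbonyl and trading a carbon-oxygen single bond for a carbon-carbon one would release energy. It expected the lost conjugation between the aldehyde and the alkene to take some of that back.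

Now we need a convention: what follows is electronic energy at ωB97M-V/def2-TZVP on geometries from B3LYP-D3(BJ)/def2-SVP in the gas phase wherever nothing else is named, with each barrier counted from the reactant at its lowest located minimum. For this chair the calculation gives a 26.5 kcal/mol barrier in electronic energy above the reactant at its lowest located minimum at ωB97M-V/def2-TZVP//B3LYP-D3(BJ)/def2-SVP in the gas phase. On the height: the blind forecast of 21.0 kcal/mol for the barrier in electronic energy above the reactant at its lowest located minimum at ωB97M-V/def2-TZVP//B3LYP-D3(BJ)/def2-SVP in the gas phase came out 5.5 kcal/mol too low.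

A second way of quoting this hill is open to us. The same saddle point also shows a 24.7 kcal/mol barrier in electronic energy above the minimum at the reactant end of the path at ωB97M-V/def2-TZVP//B3LYP-D3(BJ)/def2-SVP in the gas phase.

Next we keep the geometries and change the level: on the geometries optimised at B3LYP-D3(BJ)/def2-SVP, the saddle point's and those of the minima on both sides, the barrier in electronic energy above the reactant at its lowest located minimum in the gas phase comes to 20.6 kcal/mol at B3LYP-D3(BJ)/def2-SVP, 19.9 kcal/mol at B3LYP-D3(BJ)/def2-TZVP, 27.2 kcal/mol at M06-2X/def2-TZVP, 25.4 kcal/mol at ωB97X-D/6-311+G(d,p) and 26.5 kcal/mol at ωB97M-V/def2-TZVP. Against the geometry's own level, going from B3LYP-D3(BJ)/def2-SVP to B3LYP-D3(BJ)/def2-TZVP//B3LYP-D3(BJ)/def2-SVP, in electronic energy in the gas phase, moves the barrier, counted from the reactant at its lowest located minimum, by 0.7 kcal/mol, which counts as about the same. For the next functional, going from B3LYP-D3(BJ)/def2-SVP to M06-2X/def2-TZVP//B3LYP-D3(BJ)/def2-SVP, in electronic energy in the gas phase, raises the barrier, counted from the reactant at its lowest located minimum, by 6.6 kcal/mol. Likewise, going from B3LYP-D3(BJ)/def2-SVP to ωB97X-D/6-311+G(d,p)//B3LYP-D3(BJ)/def2-SVP, in electronic energy in the gas phase, raises the barrier, counted from the reactant at its lowest located minimum, by 4.8 kcal/mol.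

What remains is the other side of the hill, where we find a -30.6 kcal/mol reaction energy in electronic energy between the separate, relaxed molecules of the two sides at ωB97M-V/def2-TZVP//B3LYP-D3(BJ)/def2-SVP in the gas phase. The blind forecast of -21.0 kcal/mol for the reaction energy in electronic energy between the separate, relaxed molecules of the two sides at ωB97M-V/def2-TZVP//B3LYP-D3(BJ)/def2-SVP in the gas phase came out 9.6 kcal/mol too high.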